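`CO[C:1](C)=[C:6]=O.C1CC1[CH:3]=[O:2]`

The question is which bonds change in the step between this ketene and this aldehyde, and what barrier the step has in two kinds of calculation. As drawn, C1 of the ketene carries a methoxy group and a methyl group and is doubly bonded to C6, and C6 carries a terminal oxygen through a second double bond. In the aldehyde, C3 carries a hydrogen and a cyclopropyl group and is doubly bonded to O2. That cyclopropyl group is a ring of three carbons. The reaction as drawn is `CO[C:1](C)=[C:6]=O.C1CC1[CH:3]=[O:2]>>CO[C@@:1]1(C)[C:6](=O)[O:2][C@@H:3]1C1CC1`. The step drawn here, read from left to right, is a [2+2] cycloaddition of a ketene with a carbonyl compound to a beta-lactone. Two bonds form, and each joins the ketene to the aldehyde. C1-C3 forms between the substituted ketene carbon and the aldehyde carbon. C6-O2 forms between the central ketene carbon and the aldehyde oxygen. C1-C6 drops to a single bond, and C3-O2 drops to a single bond. Every atom of both reactants stands in the product. New in the product is a four-membered ring that runs through C1, C6, O2 and C3. C1 now bears the methoxy group and the methyl group beside its two ring bonds. C6 has become a ring carbonyl carbon, still doubly bonded to its terminal oxygen. O2 is now the ring oxygen between C6 and C3, and C3 bears the hydrogen and the cyclopropyl group beside its two ring bonds. Both C1 and C3 are drawn as stereocentres. On geometries from B3LYP-D3(BJ)/def2-SVP throughout: electronic energies in the gas phase, with barriers from the separated molecules. 23.1 kcal/mol at B3LYP/def2-SVP, 17.4 kcal/mol at B3LYP-D3(BJ)/def2-SVP: this step's barrier moves by -5.7 kcal/mol between the two. The class's own record, 357 steps computed alike: a median move of -5.8 kcal/mol, eight of ten from -7.6 kcal/mol to -4.4 kcal/mol: this step lies inside that span. The barrier at B3LYP/def2-SVP with the class's median added came within 1.8 kcal/mol of the barrier at B3LYP-D3(BJ)/def2-SVP in eight of ten or more of these steps: allow for as much on a next step of the class. For this step the sum is 17.3 kcal/mol and the barrier at B3LYP-D3(BJ)/def2-SVP 17.4 kcal/mol: 0.1 kcal/mol apart, within the allowance.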